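Read the groups on the reacting atoms straight off the drawing: `N#CC[N+:3]([B-:5](Cl)(Cl)[CH2:7][CH:9]=[CH2:4])=[CH2:1]>>N#CC[N:3]([B:5](Cl)Cl)[CH2:1][CH2:4][CH:9]=[CH2:7]`.

The step drawn here, read from left to right, is a transfer of the allyl group from boron to the imine carbon within the adduct of an allylborane with an imine, over a ring of six, giving an aminoborane.

In the reactant, N3 carries a formal positive charge and a methylene carbon bearing the cyano group, and it is doubly bonded to C1, a methylene end with only hydrogens besides N3. Its neighbour B5 carries a formal negative charge, two chlorine atoms and the allyl group, attached through C7. Within that allyl group, C9 bears one hydrogen and stands between C7 and the terminal methylene carbon C4, with the double bond drawn on C4-C9. In the step, C4-C1 forms and C7-B5 breaks. C4-C9 drops to a single bond, C9-C7 rises to a double bond, and N3-C1 drops to a single bond. The product has a chain running from N3 through C1, C4 and C9 to the terminal methylene carbon C7. In it, N3 and B5 have no formal charge, and B5 has three neighbours: N3 and the two chlorine atoms.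

The barriers told here are electronic energies, all at B3LYP-D3(BJ)/def2-SVP; each barrier stands above the reactant at its lowest located minimum; the structures are the gas-phase ones throughout, and a solvent model is laid on them in single-point calculations. The path computed for this step runs through the boat saddle point, though the chair is lower in energy. For this step a barrier of 12.5 kcal/mol in the gas phase stands beside one of 13.2 kcal/mol in a conductor-like polarizable continuum model of toluene: the change of medium shifts the barrier by +0.7 kcal/mol. Looking at all 81 counted steps of this class, a median shift of +1.2 kcal/mol is found, and a span of +0.5 kcal/mol to +1.8 kcal/mol for eight of ten; this step is one of the counted; it lies within that span. For a further step that belongs to this class, to get the barrier in the conductor-like model of toluene, add 1.2 kcal/mol to the one in the gas phase, plus or minus 0.7 kcal/mol, the farthest that the span runs from its median; what the margin covers is the shift's spread among the counted steps, not a model's error; the margin of this class is larger than half of its median shift (0.7 kcal/mol against 1.2 kcal/mol): in eight of ten counted steps the barrier shifts the same way, by +0.5 kcal/mol at one end and +1.8 kcal/mol at the other. Taking this step as the case, 12.5 kcal/mol plus 1.2 kcal/mol is 13.7 kcal/mol; the barrier computed in the conductor-like model of toluene is 13.2 kcal/mol; the gap, 0.5 kcal/mol, lies inside the margin; without the 1.2 kcal/mol of the rule the gap is 0.7 kcal/mol.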